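A: Which bonds change when this fluorinated diene meets this vinyl ketone, and how high is the barrier?

B: Start from the groups on the reacting atoms, as drawn in `F[C:1]([CH:6]=[CH2:2])=[CH2:9].O=C(C(F)(F)F)[CH:5]=[CH2:4]>>O=C(C(F)(F)F)[C@@H:5]1[CH2:2][CH:6]=[C:1](F)[CH2:9][CH2:4]1`.

As drawn, from left to right, this step is a Diels-Alder reaction.

The diene is a chain of four carbons, C2, C6, C1 and C9, drawn with double bonds C2-C6 and C1-C9 and a single bond C6-C1. Its two ends, C2 and C9, are methylene carbons. The fluorine sits on the inner carbon C1, right next to the end C9, and the other inner carbon, C6, bears one hydrogen. The dienophile is a ketone: its carbonyl carbon bears a trifluoromethyl group on one side and C5 of the double bond C5-C4 on the other. C5 bears this trifluoroacetyl group and one hydrogen, and C4 is a methylene end.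

Two bonds form, C2-C5 and C9-C4, each joining an end of the diene to a carbon of the dienophile. C2-C6, C1-C9 and C5-C4 each drop to a single bond, and C6-C1 rises to a double bond. The new six-membered ring of the product holds that double bond, with the fluorine on C1 and the trifluoroacetyl group on C5.

The two barriers told here count from the separated molecules; in this class two molecules meet at the saddle point; all at B3LYP-D3(BJ)/def2-SVP, geometries and harmonic frequencies too, as ideal gases at 298.15 K and 1 atm each. The transition state computed for this step is the exo one.

From electronic to Gibbs free energy a barrier adds three changes: zero-point energy, thermal enthalpy, and entropy times minus the temperature.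

A correction of +14.4 kcal/mol leads from this step's barrier of 6.9 kcal/mol in electronic energy to 21.3 kcal/mol in free energy.

At the saddle point the two partners travel and tumble as one body; the free motion that is lost shows in the entropy term, +13.4 kcal/mol by itself.

3,917 of this class's steps give a median correction of +15.0 kcal/mol; their middle four fifths span +14.2 kcal/mol to +15.8 kcal/mol; the step told here lies inside that range.

The rule to carry over: electronic barrier plus 15.0 kcal/mol gives the barrier in free energy, within 0.8 kcal/mol for at least four in five counted steps.

The rule's answer for this step is 21.9 kcal/mol, the calculated barrier 21.3 kcal/mol; they part by 0.6 kcal/mol: inside the margin. On the same geometries the more reliable ωB97M-V/def2-TZVP gives this step an electronic barrier of 14.6 kcal/mol.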